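`FC(F)[S@@:6]([S:8][CH3:7])=[O:9]`

Which bonds change in this step, and what barrier does the calculation give for it? S6 carries a difluoromethyl group, the doubly bonded O9 and S8, and S8 carries the methyl carbon C7, one of whose hydrogens is H7: `FC(F)[S@@:6]([S:8][CH3:7])=[O:9]>>[CH2:7]=[S:8].FC(F)[S:6][OH:9]`. The step drawn here, read from left to right, is a syn elimination of a thiosulfinate over five centres, giving a thiocarbonyl compound and a sulfenic acid. The reactant `[CH3:7][S:8][S@@:6](=[O:9])C(F)F` is the thiosulfinate, with S6 drawn as a stereocentre. The products are the thiocarbonyl compound `[CH2:7]=[S:8]` and the sulfenic acid `[OH:9][S:6]C(F)F`. H7 passes from C7 to O9: the H7-C7 bond breaks and the H7-O9 bond forms. The S8-S6 bond breaks. C7-S8 rises to a double bond, and S6-O9 drops to a single bond. O9 ends as the hydroxyl oxygen on S6, and S8 ends as the thiocarbonyl sulfur. At the saddle point, H7, C7, S8, S6 and O9 form a ring of five atoms. No structure was relaxed in a solvent model: each such model acts on the gas-phase geometries as they are; all barriers rest on electronic energies from B3LYP-D3(BJ)/def2-SVP; as its zero a barrier has the reactant at its lowest located minimum. From a conductor-like polarizable continuum model of acetonitrile to the SMD (solvation model based on density) continuum model of acetonitrile this step's barrier goes from 19.3 kcal/mol to 18.9 kcal/mol, and the shift is -0.4 kcal/mol. Looking at all 89 counted steps of this class, the shift of the barrier has -0.5 kcal/mol as its median and -0.7 kcal/mol to -0.3 kcal/mol as the span of eight in ten; this step belongs to those counted and lies within that span. For a further step that belongs to this class, the barrier in the conductor-like model of acetonitrile less 0.5 kcal/mol serves as the estimate of the one in the SMD model of acetonitrile; the margin that goes with the estimate is 0.2 kcal/mol (so far does the span reach from its median); such a margin leaves each model's own error aside. Carried out on this step, the rule gives 19.3 kcal/mol less 0.5 kcal/mol, that is 18.8 kcal/mol, and the calculation in the SMD model of acetonitrile has 18.9 kcal/mol, a distance of 0.1 kcal/mol, inside the margin; the barrier in the conductor-like model of acetonitrile, left as it is, lies 0.4 kcal/mol from the value computed in the SMD model of acetonitrile. Oxidised sulfur needs a larger basis than def2-SVP. On the same geometries the more reliable ωB97M-V/def2-TZVP puts this step's gas-phase barrier 10.8 kcal/mol higher than B3LYP-D3(BJ)/def2-SVP does.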